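Student: What happens, bond by bond, when these two molecules join into a ring?

Tutor: Let us take this slowly, and begin with the bonds that have to be made. In `c1cc([C:6]#[N+:3][S-:8])ccc1C1CC1.C[CH:1]=[CH2:2]>>C[C@H:1]1[S:8][N:3]=[C:6](c2ccc(C3CC3)cc2)[CH2:2]1` the new bonds are C6-C2 and S8-C1. Read the left side atom by atom. The chain runs from C6 through N3 to S8, with a formal plus charge on N3 and a formal minus charge on S8. C6 carries a benzene ring, and that ring holds a cyclopropyl group at the para position. The other partner is a three-carbon alkene: C1 and C2 are joined by a double bond, C1 carries the methyl group, and C2 is the methylene end. On the right, C6-C2 and S8-C1 close a ring. The drawn product holds a five-membered ring with sulfur and nitrogen side by side, and neither formal charge remains. C2-C1 drops to a single bond. C6-N3 is drawn triple on the left and double on the right. The drawing also fixes which end of the alkene goes where: C2 meets C6, and C1 meets S8. The benzene ring and the cyclopropyl group stand as drawn on both sides.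

As drawn, from left to right, this step is a 1,3-dipolar cycloaddition of a nitrile sulfide to an alkene.

To follow the atoms along the path, we need two conventions. Unless something else is named, an energy here is an electronic energy at B3LYP-D3(BJ)/def2-SVP in the gas phase, and a barrier is counted from the complex of the two partners. Bond orders are Wiberg bond orders in the IAO basis and charges are IAO charges.

Keep your eye on two pairs of atoms, C6 with C2 and S8 with C1. For those two pairs, at 1% of the stretch of the path in which the bonds change the electronic energy at B3LYP-D3(BJ)/def2-SVP in the gas phase is 6.5 kcal/mol above the complex of the two partners, with C6-C2 at 2.69 Å (bond order 0.05), S8-C1 at 3.09 Å (0.05).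

Where does the transition state lie? The transition state comes at 35% of the stretch of the path in which the bonds change. Judged by how far the bond changes have come, the transition state is early.

How high does it stand? The calculation finds a barrier in electronic energy above the complex of the two partners at B3LYP-D3(BJ)/def2-SVP in the gas phase that comes to 11.7 kcal/mol. Right beside it stands a barrier in electronic energy above the complex of the two partners at ωB97M-V/def2-TZVP//B3LYP-D3(BJ)/def2-SVP in the gas phase that comes to 14.9 kcal/mol. Along the path the bonds change in one stage.

Now return to the same two pairs of atoms, C6 with C2 and S8 with C1: at 76% of the stretch of the path in which the bonds change the electronic energy at B3LYP-D3(BJ)/def2-SVP in the gas phase is 12.3 kcal/mol below the complex of the two partners, with C6-C2 at 1.66 Å (bond order 0.89), S8-C1 at 2.42 Å (0.72). The point at 76% of that stretch is not the path's end: its energy stands 25.6 kcal/mol above the minimum at the product end of the path. Over the whole path the calculation gives a reaction energy of -37.9 kcal/mol in electronic energy between the minima at the two ends of the path at B3LYP-D3(BJ)/def2-SVP in the gas phase. This step's reaction energy is better taken from ωB97M-V/def2-TZVP, which on the same geometries gives -46.8 kcal/mol.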